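`Fc1ccc([C:9]#[N+:4][CH2-:7])cc1.C[N:8]=[CH2:3]`

A para-fluorophenyl ring sits on C9 of the first molecule, and a methyl group sits on N8 of the second: `Fc1ccc([C:9]#[N+:4][CH2-:7])cc1.C[N:8]=[CH2:3]>>C[N:8]1[CH2:7][N:4]=[C:9](c2ccc(F)cc2)[CH2:3]1`. The step drawn here, read from left to right, is a 1,3-dipolar cycloaddition of a nitrile ylide to an imine. In the nitrile ylide `[CH2-:7][N+:4]#[C:9]c1ccc(F)cc1`, C9 is joined to N4 by a triple bond, N4 bears a formal positive charge, and C7, the next atom along, is a methylene carbon with a formal negative charge. The reacting ends of this three-atom chain are C9 and C7. The imine `[CH2:3]=[N:8]C` has a double bond between N8 and C3, and C3 is a methylene end. Two bonds form: C9-C3 joins the ylide's aryl-bearing carbon to the imine carbon, and C7-N8 joins the ylide's methylene end to the imine nitrogen. C3-N8 drops to a single bond. The product `C[N:8]1[CH2:7][N:4]=[C:9](c2ccc(F)cc2)[CH2:3]1` has a new five-membered ring and no formal charges. In that ring, N4 and C9 share a double bond, C9 bears the aryl ring and C3, and N8 bears its methyl group, C3 and C7. The geometries come from B3LYP-D3(BJ)/def2-SVP; the barriers, electronic energies in the gas phase, count from the separated molecules. -0.5 kcal/mol: by so much this step's barrier moves from M06-2X/def2-TZVP, 5.6 kcal/mol, to ωB97M-V/def2-TZVP, 5.1 kcal/mol. In its class 31 steps are computed alike, median move -0.4 kcal/mol; between -0.6 kcal/mol and -0.1 kcal/mol fall eight of ten moves: this step lies inside that span. Take the barrier at M06-2X/def2-TZVP of a next step computed alike and add the median of its class; the barrier at ωB97M-V/def2-TZVP should lie within 0.3 kcal/mol of that: the sum lay that near in eight of ten or more of the steps counted. The bare distance between this step's two barriers is 0.5 kcal/mol; the sum comes to 5.2 kcal/mol with the median, 0.1 kcal/mol away: within the allowance. The 31 steps counted include this step.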